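`CC(=O)O[C:7]([CH:5]=[CH2:1])=[CH2:4].Clc1ccccc1[CH:8]=[O:6]`

Student: What happens to this ring closure when the 2-chlorophenyl group on C8 is exchanged for a difluoromethyl group?

Tutor: Start with the ring of six atoms in which the bonds change: C1, C5, C7 and C4 come from the diene, C8 and O6 from the carbonyl partner. Here is the reaction of the 2-chlorophenyl member, with labels on the reacting atoms: `CC(=O)O[C:7]([CH:5]=[CH2:1])=[CH2:4].Clc1ccccc1[CH:8]=[O:6]>>CC(=O)O[C:7]1=[CH:5][CH2:1][C@@H:8](c2ccccc2Cl)[O:6][CH2:4]1`. C1-C8 and C4-O6 form, C5-C7 rises to a double bond, and C1-C5, C7-C4 and C8-O6 each drop to a single bond. The difluoromethyl member has the same diene and the same ring: `CC(=O)O[C:7]([CH:5]=[CH2:1])=[CH2:4].FC(F)[CH:8]=[O:6]>>CC(=O)O[C:7]1=[CH:5][CH2:1][C@H:8](C(F)F)[O:6][CH2:4]1`.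

So the one change sits directly on a reacting atom. C8 gains a bond to C1, and C8 carries the group that differs. Two questions are open at once. What does the exchange do to the barrier? And where does each reaction end?

Take the barrier. For all the energies here, the level is ωB97M-V/def2-TZVP//B3LYP-D3(BJ)/def2-SVP in the gas phase, the energies are given in electronic energy and a barrier is counted from the separated molecules, unless something else is named. For this pair, from the 2-chlorophenyl member to the difluoromethyl member the barrier in electronic energy above the separated molecules at ωB97M-V/def2-TZVP//B3LYP-D3(BJ)/def2-SVP in the gas phase goes down by 4.6 kcal/mol, from 23.5 kcal/mol to 18.9 kcal/mol.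

Now look inside each transition state, where by bond order is meant the Wiberg bond order in the IAO basis, by charge the IAO charge, at B3LYP-D3(BJ)/def2-SVP. The exchanged group stands on C8, and the bond to ask about next is C1-C8, then its partner C4-O6. How do those two stand against each other? At the transition state of the 2-chlorophenyl member, C1-C8 and C4-O6 are about equally far along. How evenly do the bonds change in each member? Here the synchronicity at the transition state of the difluoromethyl member, 0.85, is smaller than that at the transition state of the 2-chlorophenyl member, 0.97.

What about the progress of the forming bonds as a whole, and the atoms C1, C8 and O6? The two members are about the same in the mean share of their change in bond order that the two forming bonds have made, the charge on C1, the charge on C8 and the charge on O6, all at the transition state. C4, the diene end that meets O6, remains to be read: the calculation shows C4 with a charge of -0.14 e at the transition state of the 2-chlorophenyl member, beside C4 with a charge of -0.16 e at the transition state of the difluoromethyl member. And where does the saddle point stand on the path? In this pair, the transition state is central in both members.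

That leaves the end of the step, the six-membered ring with its new carbon-oxygen bond. For the two products, the reaction energy in electronic energy between the separate, relaxed molecules of the two sides at ωB97M-V/def2-TZVP//B3LYP-D3(BJ)/def2-SVP in the gas phase for the 2-chlorophenyl member, -27.6 kcal/mol, is higher than that for the difluoromethyl member, -34.9 kcal/mol.

Finally, the method that built the geometries has its own pair of barriers: the barrier in electronic energy above the separated molecules at B3LYP-D3(BJ)/def2-SVP in the gas phase for the 2-chlorophenyl member, 18.6 kcal/mol, is higher than that for the difluoromethyl member, 12.8 kcal/mol.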